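`CCOC(=O)[C:4]#[N+:3][S-:2].CC[C:1]#[C:8]C(=O)OC`

Two bonds have to be made, C4-C8 and S2-C1, and none is drawn as broken: `CCOC(=O)[C:4]#[N+:3][S-:2].CC[C:1]#[C:8]C(=O)OC>>CCOC(=O)[c:4]1[n:3][s:2][c:1](CC)[c:8]1C(=O)OC`. I read the left side carefully. In `CCOC(=O)[C:4]#[N+:3][S-:2]`, C4 carries the ethyl ester group and is bonded to N3, and N3 is bonded to S2. In `CC[C:1]#[C:8]C(=O)OC`, C1 carries the ethyl group and C8 carries the methyl ester group. So the chain C4, N3, S2 closes onto C1 and C8. The product `CCOC(=O)[c:4]1[n:3][s:2][c:1](CC)[c:8]1C(=O)OC` has a five-membered ring of C4, N3, S2, C1 and C8. C4-N3 and C8-C1 are drawn as triple bonds on the left. On the right they are ring bonds.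

The step drawn here, read from left to right, is a 1,3-dipolar cycloaddition of a nitrile sulfide to an alkyne.

Now I fix the structures. The saddle point and the minima on both sides were optimised at B3LYP-D3(BJ)/def2-SVP in gas phase. Every other level I use is a single point on those geometries. That leaves me three questions. How high is the barrier at the geometry's own level? What is the reaction energy there? How far do both numbers differ at the other levels?

Unless something else is named, an energy here is an electronic energy at B3LYP-D3(BJ)/def2-SVP in the gas phase, and a barrier is counted from the separated molecules. I start at home, with a barrier in electronic energy above the separated molecules at B3LYP-D3(BJ)/def2-SVP in the gas phase that comes to 2.4 kcal/mol. For the whole step I write down a -86.7 kcal/mol reaction energy in electronic energy between the separate, relaxed molecules of the two sides at B3LYP-D3(BJ)/def2-SVP in the gas phase.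

I take the levels one functional after another, and I begin with the name I already have. Same saddle point, new level: I note a barrier in electronic energy above the separated molecules at B3LYP/6-31G(d)//B3LYP-D3(BJ)/def2-SVP in the gas phase that comes to 12.7 kcal/mol. For the whole step there is a -75.6 kcal/mol reaction energy in electronic energy between the separate, relaxed molecules of the two sides at B3LYP/6-31G(d)//B3LYP-D3(BJ)/def2-SVP in the gas phase. Which way does the barrier go, and by how much? Set against B3LYP-D3(BJ)/def2-SVP, B3LYP/6-31G(d)//B3LYP-D3(BJ)/def2-SVP raises the barrier, counted from the separated molecules, by 10.3 kcal/mol, both in electronic energy in the gas phase.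

Next I return to the def2-SVP basis set under another functional. I note a barrier in electronic energy above the separated molecules at PBE0-D3(BJ)/def2-SVP//B3LYP-D3(BJ)/def2-SVP in the gas phase that comes to 2.3 kcal/mol. The step as a whole stands at a -96.8 kcal/mol reaction energy in electronic energy between the separate, relaxed molecules of the two sides at PBE0-D3(BJ)/def2-SVP//B3LYP-D3(BJ)/def2-SVP in the gas phase. And the shift here? Set against B3LYP-D3(BJ)/def2-SVP, PBE0-D3(BJ)/def2-SVP//B3LYP-D3(BJ)/def2-SVP moves the barrier, counted from the separated molecules, by 0.1 kcal/mol, which counts as about the same, both in electronic energy in the gas phase.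

I move on to the third functional. The same structures give a barrier in electronic energy above the separated molecules at M06-2X/6-311+G(d,p)//B3LYP-D3(BJ)/def2-SVP in the gas phase that comes to 6.3 kcal/mol. For the whole step I record a -88.1 kcal/mol reaction energy in electronic energy between the separate, relaxed molecules of the two sides at M06-2X/6-311+G(d,p)//B3LYP-D3(BJ)/def2-SVP in the gas phase. What is the shift this time? Set against B3LYP-D3(BJ)/def2-SVP, M06-2X/6-311+G(d,p)//B3LYP-D3(BJ)/def2-SVP raises the barrier, counted from the separated molecules, by 3.9 kcal/mol, both in electronic energy in the gas phase.

One level remains. Here I write down a barrier in electronic energy above the separated molecules at ωB97M-V/def2-TZVP//B3LYP-D3(BJ)/def2-SVP in the gas phase that comes to 5.3 kcal/mol. The whole step comes with a -95.0 kcal/mol reaction energy in electronic energy between the separate, relaxed molecules of the two sides at ωB97M-V/def2-TZVP//B3LYP-D3(BJ)/def2-SVP in the gas phase. I close the list with its shift. Set against B3LYP-D3(BJ)/def2-SVP, ωB97M-V/def2-TZVP//B3LYP-D3(BJ)/def2-SVP raises the barrier, counted from the separated molecules, by 2.9 kcal/mol, both in electronic energy in the gas phase.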